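Which bonds have to be made and broken in this step, `C[C@@H]1[C@@H](C=O)[C@H:6]2[CH:2]=[N:8][C@:3]1(c1ccccc1)[N:4]=[N:9]2>>C[C@@H]1[C@@H](C=O)[CH:6]=[CH:2][N:8]=[C:3]1c1ccccc1.[N:9]#[N:4]`?

The step drawn here, read from left to right, is a retro-Diels-Alder loss of dinitrogen from the bicyclic adduct of an azine and an alkene.

C3-N4 and N9-C6 are the two bonds that break, and no bond forms between atoms that stand apart in the adduct. On the left of the arrow is one molecule, a bicycle with C3 and C6 as its bridgehead atoms. Three bridges of two atoms each connect these bridgeheads. One bridge is the pair N4 and N9, joined by a double bond. The second is C2 and N8, also joined by a double bond, with C2 bonded to C6 and N8 bonded to C3. The third is a pair of saturated carbons.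

On the right of the arrow are two molecules. N4 and N9 leave as dinitrogen, and the bond between them, drawn double in the adduct, is a triple bond there. The other molecule is a single six-membered ring of five carbons and one nitrogen. Within this ring, C3-N8 rises to a double bond, C6-C2 rises to a double bond, and C2-N8 drops to a single bond.

C3 carries the phenyl group, and its carbon neighbour in the ring bears a methyl group. C6 and C2 each carry one hydrogen, and the carbon neighbour of C6 in the saturated pair bears a formyl group.

The energies are electronic, in the gas phase; a reaction energy is the difference between the separate, relaxed molecules of the two sides; both levels are run on one set of geometries, from B3LYP-D3(BJ)/def2-SVP.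

For this step the calculation gives a reaction energy of -41.8 kcal/mol at B3LYP/def2-SVP and of -35.6 kcal/mol at B3LYP-D3(BJ)/def2-SVP; that is a shift of +6.2 kcal/mol.

Among the 538 steps counted for this class, the median shift is +5.4 kcal/mol and eight of ten fall between +4.8 kcal/mol and +5.9 kcal/mol; among those counted, this step lies over that span.

For a further step of this class, add 5.4 kcal/mol to its reaction energy at B3LYP/def2-SVP to estimate the one at B3LYP-D3(BJ)/def2-SVP, allowing 0.6 kcal/mol (how far the span above reaches from its median); what the margin covers is the shift's spread among the counted steps, not the error of either level.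

This step by the rule: -41.8 kcal/mol plus 5.4 kcal/mol comes to -36.4 kcal/mol; the value computed at B3LYP-D3(BJ)/def2-SVP is -35.6 kcal/mol, 0.8 kcal/mol away, outside the margin.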